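`Br[C:8]#[N+:9][O-:6].CO/[CH:2]=[CH:5]/C=O>>CO[C@H:2]1[C:8](Br)=[N:9][O:6][C@@H:5]1C=O`

`CC[C:8]#[N+:9][O-:6].CO/[CH:2]=[CH:5]/C=O>>CC[C:8]1=[N:9][O:6][C@H:5](C=O)[C@H:2]1OC`

One class holds both reactions shown: taken from left to right as drawn, either one is a 1,3-dipolar cycloaddition of a nitrile oxide to an alkene.

The bromo member and the ethyl member share one alkene on the left-hand side, a chain whose double bond joins C2, which carries a methoxy group, to C5, which carries an aldehyde group. Each member pairs this alkene with a nitrile oxide, in which C8 is triply bonded to N9 and N9 bears O6, with a positive formal charge on N9 and a negative one on O6. The right-hand side of each reaction is a single molecule, a five-membered ring that runs C2, C8, N9, O6, C5. Two bonds form, the same in both members: C8-C2 and O6-C5. C2-C5 drops to a single bond, C8-N9 drops to a double bond, and the formal charges on N9 and O6 are gone. The one group that is changed sits on C8: a bromine atom in the bromo member, an ethyl group in the ethyl member, attached through its methylene carbon. On the left-hand side this group stands directly on the end carbon of the nitrile oxide; on the right-hand side it stands directly on the ring carbon bonded to C2 and doubly bonded to N9, an atom whose bonds change.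

Both reaction energies are defined alike: the difference between the separate, relaxed molecules of the two sides, with the left-hand side subtracted; lower means further towards the negative; at 1.0 kcal/mol or less apart, two reaction energies are too close to call; only the medium changes; the reaction energies stay electronic and at B3LYP-D3(BJ)/def2-SVP; structures are not part of the comparison: reactants and products are the gas-phase ones in both media.

The reaction energies in the gas phase are -36.1 kcal/mol (the bromo member) and -29.6 kcal/mol (the ethyl member), so that the bromo member lies 6.5 kcal/mol lower.

For the reaction energy in a conductor-like polarizable continuum model of toluene the calculation returns -34.9 kcal/mol for the bromo member and -27.7 kcal/mol for the ethyl member; the bromo member's reaction energy is the lower of the two, by 7.2 kcal/mol.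

The difference, the ethyl member's reaction energy less the bromo member's, is what a formal exchange would cost or give: the ethyl member's reaction forwards together with the bromo member's backwards.

As the medium changes, the bromo member's reaction energy shifts by +1.2 kcal/mol, the ethyl member's by +1.9 kcal/mol; the difference reads +6.5 kcal/mol in the gas phase and +7.2 kcal/mol in the conductor-like model of toluene and so changes by 0.7 kcal/mol.

From 961 reactions of this class 865 pairs were formed and counted: this change of medium shifts a reaction energy by 0.4 kcal/mol and the difference within a pair by 0.3 kcal/mol, median sizes; in eight pairs out of ten the difference changes by at most 0.7 kcal/mol; 624 pairs can be ranked in the gas phase, and in the conductor-like model of toluene the ranking is unchanged in 589, reversed in none and lost, as too close, in 35; this pair is part of that count.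

In the case of one more pair from this class, take the difference in the conductor-like model of toluene to be its value in the gas phase: within 0.7 kcal/mol of that value eight times out of ten; the ranking is kept in 589 of 624 ranked pairs; one reaction energy alone shifts by 0.4 kcal/mol in the median, more than the 0.3 kcal/mol of a difference but short of double; what is measured is the change of medium, not the error of the continuum model.

This pair's own difference changes by 0.7 kcal/mol between the two settings, within the rule's 0.7 kcal/mol; the ranking is the same both times: the bromo member lies lower in the gas phase and in the conductor-like model of toluene.

How often such an estimate holds was counted on some computed cases of the class; for further cases it may hold less often.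

On the same geometries the more reliable ωB97M-V/def2-TZVP gives gas-phase reaction energies of -45.1 kcal/mol for the bromo member and -37.2 kcal/mol for the ethyl member.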